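What happens when this methyltriazine meets this nitroalkene, and how high is the barrier?

Let us read the drawing before anything else: `C[c:9]1[n:8][cH:7][cH:1][n:2][n:6]1.CC(C)/[CH:3]=[CH:4]/[N+](=O)[O-]>>CC(C)[C@H:3]1[C@:9]2(C)[N:8]=[CH:7][C@@H:1]([N:2]=[N:6]2)[C@@H:4]1[N+](=O)[O-]`. In the ring, C9 carries the methyl group and stands between N8 and N6. N6 is bonded to N2, N2 to C1, C1 to C7 and C7 to N8, so this is a six-membered ring of three carbons and three nitrogens. C1 and C7 each carry one hydrogen and no other group. In the open-chain partner, C3 carries the isopropyl group and C4 the nitro group, and these two groups stand trans across the C3-C4 double bond. Each of these two carbons also carries one hydrogen.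

Now compare the two sides of the drawing. C9 and C1 lie opposite each other in the ring, and they are the two ring atoms that gain a new partner: C9-C3 forms and C1-C4 forms. The methyl-bearing carbon thus joins the isopropyl-bearing carbon, and C1, with its hydrogen, joins the nitro-bearing carbon. The methyl group on C9 and the isopropyl group on C3 end on neighbouring carbons, and the nitro group on C4 ends next to C1. Every atom of both partners stands in the product. C9 and C1 are linked there by three bridges of two atoms each: N8 and C7, N6 and N2, C3 and C4. Two of these bridges carry a double bond, and C9, C1, C3 and C4 each end with four single bonds.

Each number in a solvent rests on single points at the gas-phase geometries, in electronic energy at B3LYP-D3(BJ)/def2-SVP, and is set against the gas phase; the barrier is counted from the complex of the two partners; up to 0.5 kcal/mol counts as about the same. For this step the calculation finds a barrier of 28.0 kcal/mol in the gas phase. With the conductor-like model, acetonitrile lowers the barrier by 0.1 kcal/mol; toluene leaves it unchanged to the tenth of a kcal/mol: both count as about the same as in the gas phase. The bonds being made at this saddle point are C9-C3 and C1-C4. With SMD, acetonitrile raises the barrier by 0.7 kcal/mol; toluene raises it by 1.2 kcal/mol. The two continuum models part most for toluene: SMD gives a barrier 1.2 kcal/mol higher than the conductor-like model. The charges are IAO charges. The labelled atoms are the ring atoms C9, N8, C7, C1, N2 and N6 and the alkene carbons C3 and C4; at them C9-C3 and C1-C4 form, N6-N2 and N8-C7 each rise to a double bond, and C9-N6, N2-C1, C3-C4, C9-N8 and C7-C1 each drop to a single bond. At the transition state the labelled atoms bear about as much charge, signs aside, as at the reactant end of the path. Take 100 steps computed alike whose labelled atoms bear about as much charge, signs aside, at the transition state: acetonitrile in the conductor-like model lowers the barrier in 47 of them, leaves it about the same in 35 and raises it in 18; this step is among the 35 with about the same barrier; in SMD acetonitrile raises this step's barrier.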